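The reaction as drawn is `N#C[C@H:6]1[C:7](=O)[CH:5]=[C:9]1OC(F)(F)F>>N#C/[CH:6]=[C:9](\OC(F)(F)F)[CH:5]=[C:7]=O`, and its left side carries three groups on or next to the reacting atoms: a cyano group on C6, a carbonyl oxygen on C7 and a trifluoromethoxy group on C9. As drawn, from left to right, this step is an electrocyclic ring opening of a cyclobutenone to a vinylketene.

The reactant has one ring of four carbon atoms, with C6, C7, C5 and C9 in that sequence around it and C9 bonded in turn to C6. C6 is the saturated ring carbon: it bears the cyano group and one hydrogen, and it is the one stereocentre of the molecule. C7 is the carbonyl carbon, bonded to C6 and C5. C5 bears one hydrogen and shares the ring double bond C5-C9. C9 bears the oxygen of the trifluoromethoxy group, and that oxygen joins the ring to a carbon holding three fluorine atoms. The cyano group and the trifluoromethoxy group thus stand on neighbouring ring atoms, and the carbonyl carbon is the other ring neighbour of C6.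

Reactant and product are isomers: no atom enters or leaves, and four bonds of the carbon skeleton change. C7-C6 breaks, and this opens the ring. C7-C5 rises to a double bond, C9-C6 rises to a double bond, and C5-C9 drops to a single bond. The product `N#C/[CH:6]=[C:9](/[CH:5]=[C:7]=O)OC(F)(F)F` is an open chain with two new features: a ketene unit, in which C7 bears double bonds to C5 and to its oxygen, and a carbon-carbon double bond C6-C9, drawn with the cyano group and the trifluoromethoxy group on the same side of it. The stereocentre at C6 is gone.

B3LYP-D3(BJ)/def2-SVP for energies, geometries and harmonic frequencies alike, an ideal gas at 298.15 K and 1 atm; in this class one molecule passes through the saddle point, and barriers count from the reactant at its lowest located minimum. Added here are the changes in zero-point energy and thermal enthalpy and the entropy term, which is minus the temperature times the change in entropy. This reaction's barrier: 15.3 kcal/mol in electronic energy, 14.1 kcal/mol in free energy; the correction is -1.2 kcal/mol. 606 reactions of the class are counted: their median correction is -1.8 kcal/mol, and four of five run from -2.4 kcal/mol to -1.3 kcal/mol; here it lies over that range. Taking 1.8 kcal/mol off the electronic barrier of each of these reactions gave the one in free energy to within 0.6 kcal/mol in at least four cases in five: the margin to keep. 15.3 kcal/mol less 1.8 kcal/mol leaves 13.5 kcal/mol; computed: 14.1 kcal/mol; the gap, 0.6 kcal/mol, lies inside the margin; the margin is the longer of that range's two sides from the median, so a reaction beyond the end nearer the median can still lie inside it.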